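`CC(C)[C:8]([O:3][CH2:4][CH:5]=[CH2:9])=[CH2:2]`

The ring in which the bonds change has six members at the saddle point: C2, C8, O3, C4, C5 and C9. In the starting ether `CC(C)[C:8]([O:3][CH2:4][CH:5]=[CH2:9])=[CH2:2]`, O3 ties the two arms to each other. On one side it holds C8, which bears the isopropyl group and is doubly bonded to the methylene end C2. On the other side it holds the methylene C4, which continues through C5 to the terminal alkene carbon C9. The product `CC(C)[C:8](=[O:3])[CH2:2][CH2:9][CH:5]=[CH2:4]` is an open-chain ketone, so the changes can be read off atom by atom. C2-C9 forms. O3-C4 breaks. C8-O3 rises to a double bond, the carbonyl group of the product, and C4-C5 rises to a double bond, the new terminal alkene. C2-C8 drops to a single bond, and C5-C9 drops to a single bond. One bond forms and one breaks, and the whole reaction is `CC(C)[C:8]([O:3][CH2:4][CH:5]=[CH2:9])=[CH2:2]>>CC(C)[C:8](=[O:3])[CH2:2][CH2:9][CH:5]=[CH2:4]`. The located saddle point has this ring of reacting atoms in a boat shape.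

The saddle point and the minima on both sides were optimised at B3LYP-D3(BJ)/def2-SVP in the gas phase. Every other level discussed below is a single point on those structures. Two questions are open. How high is the barrier at each of these levels? And by how much does each differ from the value at the level of the geometries?

For what follows, energies are given in electronic energy at B3LYP-D3(BJ)/def2-SVP in the gas phase, unless something else is named, and a barrier is counted from the reactant at its lowest located minimum. The starting value is a barrier in electronic energy above the reactant at its lowest located minimum at B3LYP-D3(BJ)/def2-SVP in the gas phase that comes to 30.7 kcal/mol. The next level keeps the basis set of the geometries and returns a barrier in electronic energy above the reactant at its lowest located minimum at PBE0-D3(BJ)/def2-SVP//B3LYP-D3(BJ)/def2-SVP in the gas phase that comes to 33.9 kcal/mol. Two levels of one further family come next. One of them yields a barrier in electronic energy above the reactant at its lowest located minimum at M06-2X/6-31G(d)//B3LYP-D3(BJ)/def2-SVP in the gas phase that comes to 37.4 kcal/mol. Its partner yields a barrier in electronic energy above the reactant at its lowest located minimum at M06-2X/def2-TZVP//B3LYP-D3(BJ)/def2-SVP in the gas phase that comes to 37.8 kcal/mol. The last pair is treated the same way, with a barrier in electronic energy above the reactant at its lowest located minimum at ωB97X-D/6-311+G(d,p)//B3LYP-D3(BJ)/def2-SVP in the gas phase that comes to 35.6 kcal/mol. The remaining entry is a barrier in electronic energy above the reactant at its lowest located minimum at ωB97X-D/def2-TZVP//B3LYP-D3(BJ)/def2-SVP in the gas phase that comes to 36.5 kcal/mol.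

The reaction energies belong to a separate question, what separates the ketone from the ether. At the level of the geometries the result is a -20.2 kcal/mol reaction energy in electronic energy between the separate, relaxed molecules of the two sides at B3LYP-D3(BJ)/def2-SVP in the gas phase. The single points begin with a -21.6 kcal/mol reaction energy in electronic energy between the separate, relaxed molecules of the two sides at PBE0-D3(BJ)/def2-SVP//B3LYP-D3(BJ)/def2-SVP in the gas phase. Then come a -19.7 kcal/mol reaction energy in electronic energy between the separate, relaxed molecules of the two sides at M06-2X/6-31G(d)//B3LYP-D3(BJ)/def2-SVP in the gas phase and a -18.4 kcal/mol reaction energy in electronic energy between the separate, relaxed molecules of the two sides at M06-2X/def2-TZVP//B3LYP-D3(BJ)/def2-SVP in the gas phase. The series closes with a -22.5 kcal/mol reaction energy in electronic energy between the separate, relaxed molecules of the two sides at ωB97X-D/6-311+G(d,p)//B3LYP-D3(BJ)/def2-SVP in the gas phase and a -21.5 kcal/mol reaction energy in electronic energy between the separate, relaxed molecules of the two sides at ωB97X-D/def2-TZVP//B3LYP-D3(BJ)/def2-SVP in the gas phase.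

The shifts of the barrier are taken in the same order of levels. Going from B3LYP-D3(BJ)/def2-SVP to PBE0-D3(BJ)/def2-SVP//B3LYP-D3(BJ)/def2-SVP, in electronic energy in the gas phase, raises the barrier, counted from the reactant at its lowest located minimum, by 3.2 kcal/mol. Going from B3LYP-D3(BJ)/def2-SVP to M06-2X/6-31G(d)//B3LYP-D3(BJ)/def2-SVP, in electronic energy in the gas phase, raises the barrier, counted from the reactant at its lowest located minimum, by 6.8 kcal/mol. Going from B3LYP-D3(BJ)/def2-SVP to M06-2X/def2-TZVP//B3LYP-D3(BJ)/def2-SVP, in electronic energy in the gas phase, raises the barrier, counted from the reactant at its lowest located minimum, by 7.2 kcal/mol. Going from B3LYP-D3(BJ)/def2-SVP to ωB97X-D/6-311+G(d,p)//B3LYP-D3(BJ)/def2-SVP, in electronic energy in the gas phase, raises the barrier, counted from the reactant at its lowest located minimum, by 4.9 kcal/mol. Going from B3LYP-D3(BJ)/def2-SVP to ωB97X-D/def2-TZVP//B3LYP-D3(BJ)/def2-SVP, in electronic energy in the gas phase, raises the barrier, counted from the reactant at its lowest located minimum, by 5.9 kcal/mol.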